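`[Cl:6][C:1][Cl:3].CC(C)(c1ccc(C(F)(F)F)cc1)[C:8]#[CH:2]>>CC(C)(c1ccc(C(F)(F)F)cc1)[C:8]1=[CH:2][C:1]1([Cl:6])[Cl:3]`

`[Cl:6][C:1][Cl:3].COC(=O)OC(C)(C)[C:8]#[CH:2]>>COC(=O)OC(C)(C)[C:8]1=[CH:2][C:1]1([Cl:6])[Cl:3]`

The two reactions shown share their class: either one, taken from left to right as drawn, is an addition of a singlet carbene to an alkyne (a cyclopropene forms).

One group is swapped between the two reactions: the 4-(trifluoromethyl)phenyl member has a benzene ring with a trifluoromethyl group para to its point of attachment, and the methoxycarbonyloxy member has a carbonate unit ending in a methoxy group. The rest of the drawing is common to both, so one account of the bonds covers the pair.

Left-hand side of each: a carbene carbon, C1, carrying Cl3 and Cl6, and a terminal alkyne, with its triple bond between C2, the end carbon with its hydrogen, and C8, the inner carbon. Right-hand side of each: one molecule with a three-membered ring. The ring atoms are C1, C2 and C8. Two bonds form, C1-C2 and C1-C8, and C1 is now the ring carbon holding both chlorines. No bond is gone as drawn: C2-C8 is a triple bond on the left and a double bond in the ring on the right.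

Now where the swapped group sits. On neither side is it on a reacting atom, but on both it is on a neighbour of one. C8 carries a carbon with two methyl groups, and the swapped group is bonded to that carbon, so one carbon stands between the group and C8 on both sides. In the 4-(trifluoromethyl)phenyl member the link to that carbon comes from a carbon of the benzene ring; in the methoxycarbonyloxy member it comes from an oxygen atom.

For both members the reaction energy is taken between the separate, relaxed molecules of the two sides, right-hand side less left-hand side; the same structures, those optimised in the gas phase, are used in both media; two reaction energies within 1.0 kcal/mol of each other are too close to call; otherwise the more negative one is named as the lower; what is compared throughout is the electronic reaction energy at B3LYP-D3(BJ)/def2-SVP.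

The 4-(trifluoromethyl)phenyl member has a reaction energy of -73.9 kcal/mol in the gas phase, the methoxycarbonyloxy member one of -75.6 kcal/mol: the methoxycarbonyloxy member is lower in reaction energy by 1.7 kcal/mol.

In a conductor-like polarizable continuum model of toluene the 4-(trifluoromethyl)phenyl member shows a reaction energy of -73.9 kcal/mol, the methoxycarbonyloxy member one of -74.9 kcal/mol; with a difference of 1.0 kcal/mol no lower member is named.

Run the methoxycarbonyloxy member's reaction forwards and the 4-(trifluoromethyl)phenyl member's backwards, on paper: the energy of that exchange is the methoxycarbonyloxy member's reaction energy less the 4-(trifluoromethyl)phenyl member's.

Between the gas phase and the conductor-like model of toluene the shifts in reaction energy are 0.0 kcal/mol for the 4-(trifluoromethyl)phenyl member, +0.7 kcal/mol for the methoxycarbonyloxy member; the difference reads -1.7 kcal/mol in the gas phase and -1.0 kcal/mol in the conductor-like model of toluene and so changes by 0.7 kcal/mol.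

In this class, where 249 pairs of 147 reactions are counted, one reaction energy shifts by 0.3 kcal/mol and a pair's difference by 0.2 kcal/mol (median sizes); in eight pairs out of ten the difference changes by 0.4 kcal/mol at most; a lower member is named in the gas phase in 101 pairs; in the conductor-like model of toluene that member stays lower in 82, gives way in none, and the call is too close in 19; this pair was itself counted for the class.

For one more pair from the class, take the difference in the conductor-like model of toluene to be its value in the gas phase: within 0.4 kcal/mol of that value eight times out of ten; the ranking is kept in 82 of 101 ranked pairs; one reaction energy alone shifts by 0.3 kcal/mol in the median, more than the 0.2 kcal/mol of a difference but short of double; the accuracy of the continuum model is not what these counts test.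

For this pair the rule is off by 0.7 kcal/mol, a miss outside the 0.4 kcal/mol that covers eight pairs in ten; and a ranking is possible in the gas phase (the methoxycarbonyloxy member lower) but not in the conductor-like model of toluene.

How often such an estimate holds was counted on some computed cases of the class; for further cases it may hold less often.

For steps of this kind the more reliable ωB97M-V/def2-TZVP puts the gas-phase reaction energy about 6 kcal/mol higher than B3LYP-D3(BJ)/def2-SVP does.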